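How close can somebody get to the barrier and the transition state of this step with nothing but the structures to go on?

Let us start with what the forecaster could see, and what not. It had the structures, the bonds that change, the level and the medium, and it had no number from the calculation. Here is the step as it lay before the forecaster: `C/[N:2]=[N+:3](\C)[N-:5]c1ccc(Br)cc1.Cl[C:7]#[CH:8]>>C[N:2]1[N:3](C)[N:5](c2ccc(Br)cc2)[C:7](Cl)=[CH:8]1`. The step drawn here, read from left to right, is a 1,3-dipolar cycloaddition of an azimine to an alkyne. Partner A is `C/[N:2]=[N+:3](\C)[N-:5]c1ccc(Br)cc1`, which bears N2, N3 and N5, and partner B is `[CH:8]#[C:7]Cl`, which bears C7 and C8.

Read the drawing slowly. The chain of three nitrogens ends in N2, which bears a methyl group, and in N5, which bears the bromophenyl ring. The middle atom N3 carries a methyl group and the formal positive charge, and N5 carries the formal negative charge. On partner B, C7 bears the chlorine and C8 bears the hydrogen. Two bonds form, N2-C8 and N5-C7, the N2-N3 double bond becomes single, and the product holds a five-membered ring of N2, N3, N5, C7 and C8 with a double bond between C7 and C8.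

Now the reasoning from those structures. The forecaster reasoned that N5 shared its negative charge with the bromophenyl ring. The forecaster thought that N2 would reach the unsubstituted C8 with only a methyl group of its own. The forecaster argued that chlorine would draw density along the triple bond and make C8 the more electrophilic end. N2-C8 should therefore be the shorter forming bond at the transition state. The forecaster expected N5-C7 to stay the longer one because the chlorine and the aryl group sat on that pair of atoms. The forecaster reasoned that delocalisation into the aryl ring and the methyl group on N3 would temper the dipole a little. The forecaster judged partner B a moderately activated alkyne, and it concluded that these two points should fix the height of the barrier above the complex. The forecaster pictured a ring already closed in shape and forming bonds still short of their final lengths. It concluded that the transition state should be central, roughly midway along the path.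

Now take the calculation, item by item. The path runs in one stage, and the saddle point carries a single imaginary frequency of 411i cm-1. Of the stretching of the two forming bonds in the imaginary mode, N2-C8 makes up 50%, and of the stretching of the two forming bonds in the imaginary mode, N5-C7 makes up 50%.

The optimised structure has an N2-C8 distance of 2.04 Å at the transition state. The forecast of 2.18 Å for N2-C8 came out 0.14 Å too long, which counts as a hit. On the side of the chlorine and the aryl ring, the same structure has an N5-C7 distance of 2.31 Å. The forecast of 2.32 Å for N5-C7 came out 0.01 Å too long, which counts as a hit. The closed ring has an N2-C8 distance of 1.40 Å at the product end of the path and an N5-C7 distance of 1.44 Å.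

How far have the bonds come at the saddle point? By bond order is meant the Wiberg bond order in the IAO basis, by charge the IAO charge, at B3LYP-D3(BJ)/def2-SVP. The two new bonds stand at a bond order of 0.39 for N2-C8 at the transition state and a bond order of 0.25 for N5-C7. Within the partners, the calculation has a bond order of 1.28 for N2-N3, a bond order of 1.30 for N3-N5 and a bond order of 2.43 for C8-C7. N2-C8 has covered 34% of the way to its product bond order, and N5-C7 has covered 24% of the way to its product bond order. The two forming bonds have made 29% of their change in bond order on average, and the computed structure has a synchronicity of 0.83 at the transition state. The blind forecast that the transition state would be central does not hold: the saddle point is early.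

That leaves the energies. Energies are given in electronic energy at ωB97M-V/def2-TZVP//B3LYP-D3(BJ)/def2-SVP in the gas phase, unless something else is named, and a barrier is counted from the complex of the two partners. The orbitals of the two partners come next: the calculation places the HOMO of partner A at -5.5 eV at B3LYP-D3(BJ)/def2-SVP and the LUMO of partner A at -1.6 eV at B3LYP-D3(BJ)/def2-SVP. For the alkyne it places the HOMO of partner B at -7.5 eV at B3LYP-D3(BJ)/def2-SVP and the LUMO of partner B at 0.9 eV at B3LYP-D3(BJ)/def2-SVP. The gap from the HOMO of partner A to the LUMO of partner B at B3LYP-D3(BJ)/def2-SVP, 6.4 eV, is larger than the gap from the HOMO of partner B to the LUMO of partner A at B3LYP-D3(BJ)/def2-SVP, 5.9 eV.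

Reaching the saddle point asks each partner to change shape, and the bill begins with 12.7 kcal/mol of electronic energy to distort partner A into its transition-state shape at B3LYP-D3(BJ)/def2-SVP in the gas phase. Alongside it stands 12.8 kcal/mol of electronic energy to distort partner B into its transition-state shape at B3LYP-D3(BJ)/def2-SVP in the gas phase. Against these two costs the calculation sets an electronic interaction energy of -13.8 kcal/mol between the two distorted partners at the transition state at B3LYP-D3(BJ)/def2-SVP in the gas phase. The step as a whole comes to a reaction energy of -49.6 kcal/mol in electronic energy between the minima at the two ends of the path at ωB97M-V/def2-TZVP//B3LYP-D3(BJ)/def2-SVP in the gas phase. Counted another way, the profile has a barrier of 11.8 kcal/mol in electronic energy above the separated molecules at B3LYP-D3(BJ)/def2-SVP in the gas phase.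

And how high is the climb from the complex? The computed profile has a barrier of 20.3 kcal/mol in electronic energy above the complex of the two partners at ωB97M-V/def2-TZVP//B3LYP-D3(BJ)/def2-SVP in the gas phase. The blind forecast of 16.0 kcal/mol for the barrier in electronic energy above the complex of the two partners at ωB97M-V/def2-TZVP//B3LYP-D3(BJ)/def2-SVP in the gas phase came out 4.3 kcal/mol too low.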